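`COC(=O)CC[CH:2]=[O+:5][BH-:1](C)C`

The groups on the reacting atoms can be read straight off the structures. C2 bears one hydrogen of its own and a chain of two methylene groups that runs to the ester group, and it is doubly bonded to O5. O5 stands between C2 and B1 and carries the positive formal charge. B1 bears two methyl groups and H1, and it carries the negative formal charge. The carbon of the ester group stands two methylene groups away from C2 and has no label, and nothing in the ester group changes as drawn. The step is `COC(=O)CC[CH:2]=[O+:5][BH-:1](C)C>>COC(=O)CC[CH2:2][O:5][B:1](C)C`.

The step drawn here, read from left to right, is a hydride shift from boron to carbon in the Lewis adduct of a borane and a carbonyl compound.

The drawing itself says which bonds must change: H1-C2 forms, B1-H1 breaks, and C2-O5 drops to a single bond. B1 has four neighbours on the left and three on the right, while C2 has three neighbours on the left and four on the right. The two formal charges are absent on the right. O5 stays joined to both C2 and B1, and the two methyl groups stay on B1.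

Two conventions apply from here on. Unless something else is named, an energy here is an electronic energy at B3LYP-D3(BJ)/def2-SVP in the gas phase, and a barrier is counted from the minimum at the reactant end of the path. Likewise, by bond order is meant the Wiberg bond order in the IAO basis, by charge the IAO charge. The atom to watch along the path is H1, with its bonds to B1 and C2. In the calculation, 3% into the stretch of the path in which the bonds change, the electronic energy at B3LYP-D3(BJ)/def2-SVP in the gas phase stands at 11.4 kcal/mol above the minimum at the reactant end of the path; H1-C2 is 2.10 Å long (bond order 0.05), B1-H1 is 1.24 Å long (0.87).

Where on the path does the transition state lie? The transition state comes at 19% of the stretch of the path in which the bonds change. How high does it stand? The calculation finds a barrier in electronic energy above the minimum at the reactant end of the path at B3LYP-D3(BJ)/def2-SVP in the gas phase that comes to 12.1 kcal/mol. Beside it stands a barrier in electronic energy above the minimum at the reactant end of the path at ωB97M-V/def2-TZVP//B3LYP-D3(BJ)/def2-SVP in the gas phase that comes to 11.5 kcal/mol. How far have the two bonds to H1 changed at the transition state? The two forming and breaking bonds have made 13% of their change in bond order at the transition state, on average: by that measure (under 40% early, over 60% late) it is early; where it lies on the way, in per cent of the stretch, is another measure.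

Along the path the bonds change in one stage. The path then carries on, and H1-C2 and B1-H1 remain the bonds to look at. 74% into the stretch of the path in which the bonds change, the electronic energy at B3LYP-D3(BJ)/def2-SVP in the gas phase stands at 12.5 kcal/mol below the minimum at the reactant end of the path; H1-C2 is 1.15 Å long (bond order 0.77), B1-H1 is 1.69 Å long (0.13). At 74% of that stretch the path is not yet at its end: the energy there lies 32.0 kcal/mol above the minimum at the product end of the path. The step has a reaction energy of -44.5 kcal/mol in electronic energy between the minima at the two ends of the path at B3LYP-D3(BJ)/def2-SVP in the gas phase.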